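Notes on a pair, the vinyl member and then the acetyl member:

`C=C/[CH:1]=[N+:7](\C)[CH2-:4].C[C:9]#[C:8]c1ccco1>>C=C[C@H:1]1[N:7](C)[CH2:4][C:9](C)=[C:8]1c1ccco1`

`C/[N+:7]([CH2-:4])=[CH:1]\[C:6](C)=O.C[C:9]#[C:8]c1ccco1>>C[N:7]1[CH2:4][C:9](C)=[C:8](c2ccco2)[C@H:1]1[C:6](C)=O`

One class holds both reactions shown: taken from left to right as drawn, either one is a 1,3-dipolar cycloaddition of an azomethine ylide to an alkyne.

Same in both: the alkyne on the left-hand side, with a methyl group on C9 and a furan ring on C8, and the ylide skeleton, where N7 carries a methyl group and links C1 to the methylene carbon C4. In the vinyl member and in the acetyl member alike, two separate molecules stand on the left-hand side and one on the right-hand side. The ylide is drawn with a positive charge on N7 and a negative charge on C4; the right-hand side has no formal charges. Two bonds form: C1-C8 and C4-C9. They close a five-membered ring of C1, N7, C4, C9 and C8. No bond is gone outright. C8-C9 is triple on the left-hand side and double on the right-hand side, and C1-N7 drops to a single bond. The changed group is the one on C1. The vinyl member has a vinyl group there; the acetyl member has an acetyl group, joined through its carbonyl carbon C6. On each side that group stands directly on C1, an atom whose bonds change: the ylide end on the left-hand side, a ring carbon bonded to C8 on the right-hand side.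

Which member has the lower, that is the more negative, reaction energy is said only for differences above 1.0 kcal/mol; one definition serves both members: right-hand side less left-hand side, taken between the separate, relaxed molecules of the two sides; reactants and products keep the structures optimised at B3LYP-D3(BJ)/def2-SVP, at whichever level their energy is computed; what is compared throughout is the electronic reaction energy in the gas phase.

The reaction energies at M06-2X/def2-TZVP are -76.7 kcal/mol (the vinyl member) and -70.0 kcal/mol (the acetyl member); the vinyl member's reaction energy is the lower of the two, by 6.7 kcal/mol.

The vinyl member has a reaction energy of -83.9 kcal/mol at ωB97M-V/def2-TZVP, the acetyl member one of -76.6 kcal/mol: the vinyl member is lower in reaction energy by 7.3 kcal/mol.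

Run the acetyl member's reaction forwards and the vinyl member's backwards, on paper: the energy of that exchange is the acetyl member's reaction energy less the vinyl member's.

The shifts from M06-2X/def2-TZVP to ωB97M-V/def2-TZVP are -7.2 kcal/mol (the vinyl member) and -6.6 kcal/mol (the acetyl member); the difference between the two changes by 0.6 kcal/mol, from +6.7 kcal/mol to +7.3 kcal/mol.

From 582 reactions of this class 876 pairs were formed and counted: this change of level shifts a reaction energy by 5.6 kcal/mol and the difference within a pair by 0.4 kcal/mol, median sizes; in eight pairs out of ten the difference changes by at most 0.9 kcal/mol; 762 pairs can be ranked at M06-2X/def2-TZVP, and at ωB97M-V/def2-TZVP the ranking is unchanged in 750, reversed in none and lost, as too close, in 12; the pairs counted for the class include this pair.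

For one more pair from the class, the difference at ωB97M-V/def2-TZVP can be put equal to the one at M06-2X/def2-TZVP, a rule that is off by 0.9 kcal/mol or less eight times out of ten; in 750 of the 762 ranked pairs the lower member stays the same; a difference changes by 0.4 kcal/mol in the median, a reaction energy on its own shifts by 5.6 kcal/mol: at least twice as much; agreement between the two settings is counted; the accuracy of either level is a separate matter.

Carried over unchanged, this pair's difference would be off by 0.6 kcal/mol, within the 0.9 kcal/mol allowed; the vinyl member stays the lower member, at M06-2X/def2-TZVP and at ωB97M-V/def2-TZVP.

How often such an estimate holds was counted on some computed cases of the class; for further cases it may hold less often.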